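Notes for later. Start at the reactant end, every bond still as drawn, with the two partners `CCOC=C(C)C` and `CC(=O)OO`. The whole step, with labels on the reacting atoms: `CCO[CH:8]=[C:3](C)C.C[C:2](=[O:9])[O:7][OH:1]>>CCO[C@@H:8]1[C:3](C)(C)[O:1]1.C[C:2]([OH:9])=[O:7]`. The step drawn here, read from left to right, is an epoxidation of an alkene by a peracid (the Prilezhaev reaction).

Read the left side of the arrow. In the alkene, C8 carries the ethoxy group and one hydrogen, C3 carries two methyl groups, and C8 and C3 share a double bond. In the peracid, C2 carries a methyl group, a double bond to O9 and a single bond to O7; O7 is joined to O1, and O1 holds H1.

Now the right side. O1 sits on both C8 and C3, so a ring closes, and that ring compound is `CCO[C@H:8]1[O:1][C:3]1(C)C`. The former H1 now sits on O9, and the other molecule is `C[C:2](=[O:7])[OH:9]`. Three bonds form: C8-O1, C3-O1 and H1-O9. Two break: O1-O7 and O1-H1. C8-C3 drops to a single bond, C2-O9 drops to a single bond, and O7-C2 rises to a double bond. Still open: where the transition state stands, how high it is, and in which sequence these bonds change.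

What follows is electronic energy at B3LYP-D3(BJ)/def2-SVP in the gas phase, with each barrier counted from the complex of the two partners, wherever nothing else is named. The bond orders are of Wiberg's kind, in the IAO basis.

Look at the bonds around O1: O1-O7, C3-O1 and C8-O1. Once 25% of the stretch of the path in which the bonds change lies behind, the electronic energy at B3LYP-D3(BJ)/def2-SVP in the gas phase has come to 12.9 kcal/mol above the complex of the two partners; C8-O1 measures 2.32 Å (bond order 0.15), C3-O1 measures 2.18 Å (0.22), H1-O9 measures 1.70 Å (0.12), O1-H1 measures 1.00 Å (0.74), O1-O7 measures 1.76 Å (0.60).

Where does the transition state lie? 28% of the stretch of the path in which the bonds change lies before the transition state. How high is it? The climb comes out as a barrier of 12.9 kcal/mol in electronic energy above the complex of the two partners at B3LYP-D3(BJ)/def2-SVP in the gas phase. Beside it stands a barrier of 21.8 kcal/mol in electronic energy above the complex of the two partners at ωB97M-V/def2-TZVP//B3LYP-D3(BJ)/def2-SVP in the gas phase.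

How far have the bonds moved at that point? At the transition state the several forming and breaking bonds stand, on average, at 21% of their change in bond order; under 40% counts as early and over 60% as late, so it is early; the per cent of the stretch measures something else, the place on the way. How does O1-O7 stand against C8-O1 there? O1-O7 is further along than C8-O1 at the transition state. And O1-O7 against O1-H1? At the transition state, O1-H1 is less advanced than O1-O7.

Beyond the transition state, look at O1-O7 and C3-O1 again. Once 51% of the stretch of the path in which the bonds change lies behind, the electronic energy at B3LYP-D3(BJ)/def2-SVP in the gas phase has come to 8.3 kcal/mol above the complex of the two partners; C8-O1 measures 2.08 Å (bond order 0.32), C3-O1 measures 1.88 Å (0.49), H1-O9 measures 1.65 Å (0.17), O1-H1 measures 1.02 Å (0.70), O1-O7 measures 2.03 Å (0.28). At 51% of that stretch the path is not yet at its end: the energy there lies 69.5 kcal/mol above the minimum at the product end of the path. Over the whole step the calculation gives a reaction energy that comes to -61.2 kcal/mol in electronic energy between the minima at the two ends of the path at B3LYP-D3(BJ)/def2-SVP in the gas phase.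

Do the bonds change together or one after the other? Along the path O1-O7 changes before C8-O1. At which point of the stretch does O1-O7 reach its midpoint? O1-O7 is half changed at 34% of the stretch of the path in which the bonds change. And C8-O1? C8-O1 is half changed at 68% of that stretch. How do C3-O1 and C8-O1 compare along the path? Along the path C8-O1 lags behind C3-O1. And the two bonds at H1? Along the path H1-O9 and O1-H1 change together. The path runs in one stage.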